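The dipole `[CH2:3]=[O+:6][O-:4]` has carbon C3 and terminal oxygen O4 as its reacting ends, with O6 in the middle. The methyl enone `C[C:5]1=[CH:9]CCC1=O` has a ring double bond between C9 and C5. C9 carries one hydrogen. C5 carries the methyl group and stands next to the ring carbonyl. The bromo enone `O=C1CC[CH:9]=[C:5]1Br` has bromine on C5 in place of the methyl group. For the methyl member the reaction as drawn is `[CH2:3]=[O+:6][O-:4].C[C:5]1=[CH:9]CCC1=O>>C[C@:5]12C(=O)CC[C@H:9]1[CH2:3][O:6][O:4]2`: C3-C9 forms and O4-C5 forms. The varied group sits on C5, an atom that gains a bond.

What should the change do? The forecaster reasoned that bromine would withdraw electron density from the alkene and strengthen its interaction with the dipole. The forecaster expected methyl to donate into the alkene and weaken that interaction. The forecaster argued that the methyl hydrogens would stand closer to the forming O4-C5 bond than bromine would. The forecaster concluded that the bromo member would have the lower barrier, and it guessed a definite gap between the two.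

The level is ωB97M-V/def2-TZVP//B3LYP-D3(BJ)/def2-SVP in the gas phase and the energies are given in electronic energy, unless something else is named; a barrier is counted from the separated molecules. On the direction of the effect, the blind forecast that the bromo member would have the lower barrier does not hold: the barrier in electronic energy above the separated molecules at ωB97M-V/def2-TZVP//B3LYP-D3(BJ)/def2-SVP in the gas phase for the bromo member, -0.2 kcal/mol, is higher than that for the methyl member, -1.8 kcal/mol. The blind forecast of 2.5 kcal/mol for the gap by which the bromo member would lie below the other, both barriers taken in electronic energy above the separated molecules at ωB97M-V/def2-TZVP//B3LYP-D3(BJ)/def2-SVP in the gas phase, came out 4.1 kcal/mol too large.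

How far apart do the two barriers stand? In the calculation, the barrier in electronic energy above the separated molecules at ωB97M-V/def2-TZVP//B3LYP-D3(BJ)/def2-SVP in the gas phase of the bromo member lies 1.6 kcal/mol above that of the methyl member.

What happens at each transition state? By bond order is meant the Wiberg bond order in the IAO basis, at B3LYP-D3(BJ)/def2-SVP. The forming bond on the varied carbon is O4-C5, and for this bond the share of its change in bond order that O4-C5 has made at the transition state of the methyl member, 12%, and that at the transition state of the bromo member, 15%, are about the same.

The question then passes to the neighbouring ring carbon C9, where C3 arrives. Here the share of its change in bond order that C3-C9 has made at the transition state of the methyl member, 19%, is smaller than that at the transition state of the bromo member, 28%.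

How do the two bonds compare as a pair? Across both, the mean share of their change in bond order that the two forming bonds have made at the transition state of the methyl member, 15%, is smaller than that at the transition state of the bromo member, 22%. For the evenness of their change, the synchronicity at the transition state of the methyl member, 0.80, is larger than that at the transition state of the bromo member, 0.71. As for the place on the path, the transition state is early in both members.

Where does the step end? The products are `C[C@@:5]12[O:4][O:6][CH2:3][C@@H:9]1CCC2=O` and `O=C1CC[C@H:9]2[CH2:3][O:6][O:4][C@@:5]12Br`, each with a new ring through C3, O6, O4, C5 and C9. For these two, the reaction energy in electronic energy between the separate, relaxed molecules of the two sides at ωB97M-V/def2-TZVP//B3LYP-D3(BJ)/def2-SVP in the gas phase for the methyl member, -64.2 kcal/mol, and that for the bromo member, -64.6 kcal/mol, are about the same.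

Finally, the barrier in electronic energy above the separated molecules at B3LYP-D3(BJ)/def2-SVP in the gas phase for the bromo member, -4.3 kcal/mol, is higher than that for the methyl member, -5.5 kcal/mol.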